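Start with what sits around the reacting atoms. The amino alcohol `C[CH:1](N)[CH:4](C)[OH:2]` has a hydroxyl group on C4, made of O2 and H2, and next to it C1, which bears an amino group and a methyl group. C4 has a methyl group of its own. The partner `N[CH:6]=[O:9]` is small: its carbon C6 is double-bonded to O9 and bears an amino group and a hydrogen. In the products `C[CH:4]=[O:2]` and `C[CH:1](N)[CH:6](N)[OH:9]`, C1 has changed neighbours. C1-C4 breaks and C6-C1 forms. H2-O2 breaks and O9-H2 forms. C4-O2 rises to a double bond, and C6-O9 drops to a single bond. The six reacting atoms form a ring at the transition state.

How hard should this be? The forecaster reasoned that negative charge gathering on C1 would get poor support from its amino and methyl groups. It thought that the amide carbon C6 would be a weak partner for a new carbon-carbon bond, because its own nitrogen feeds it. The forecaster judged the hydrogen transfer to be the easy part, since an amide oxygen should take up a proton readily. It therefore expected a costly carbon-carbon cleavage and a demanding barrier. The forecaster also pictured the light hydrogen as running ahead of the heavy atoms, so that H2 would sit closer to O9 than to O2. It expected the forming O9-H2 bond to be further along than the breaking H2-O2 bond.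

Bond orders (Wiberg, IAO basis) and IAO charges are ours, at B3LYP-D3(BJ)/def2-SVP on the geometries of the RGD1 data set. The saddle point and the energies are that set's own: electronic energies at B3LYP-D3/TZVP in the gas phase, each side as the set optimised it, each molecule on its own. The set assigned the saddle point to this reaction with a trained classifier, and it reports no path followed from it at a DFT level.

The optimised saddle point shows 2.46 Å for C6-C1 and 1.04 Å for O9-H2 and 2.70 Å for C1-C4 and 1.47 Å for H2-O2 at the transition state. For the hydrogen's new bond, the forecast of 1.15 Å for O9-H2 came out 0.11 Å too long, which counts as a hit. The forecast of 1.25 Å for H2-O2 came out 0.22 Å too short. How far has each bond come? On the hydrogen side, O9-H2 has made 72% of its change in bond order, and H2-O2 has made 73% of its change in bond order. Between these two bonds to H2: the blind forecast that O9-H2 would be further along than H2-O2 at the transition state stays open: the calculation does not settle it. On the carbon side, C1-C4 has made 74% of its change in bond order at the transition state, and C6-C1 has made 31% of its change in bond order. C1-C4 is further along than C6-C1 at the transition state, and C1-C4 and H2-O2 are about equally far along at the transition state. As a whole, the saddle point is late.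

Now the energies. The climb comes out as a barrier of 70.4 kcal/mol above the separate reactants. On that height, the blind forecast of 39.0 kcal/mol for the barrier came out 31.4 kcal/mol too low. Setting the two sides against each other, the calculation finds a reaction energy of 14.8 kcal/mol. The way back has a 55.6 kcal/mol reverse barrier above the separate products. A second calculation, at the more reliable ωB97M-V/def2-TZVP//B3LYP-D3(BJ)/def2-SVP and with each molecule at its lowest located minimum, gives this step a forward barrier of 81.6 kcal/mol.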